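What bonds have to be made and broken in `CC1OC[CH2:9][O:4]1>>C[C@@H]1OC[C-:9]=[O+:4]1.[H][H]`, and how high is the barrier to doing it?

H9a-H9b has to form, and C9-H9a and C9-H9b have to break, all in the same step; O4-C9 rises to a double bond in that step as well. Steps of two public data sets, computed anew, with the same pattern of forming, breaking and order-changing bonds between the same elements make up its class.

The reactant is a cyclic acetal, a saturated five-membered ring of three carbons and two oxygens. O4 is one of those two oxygens. It is bonded to C9 on one side and, on the other, to the ring carbon that stands between the two oxygens and carries a methyl group and one hydrogen. C9 is a methylene carbon: besides O4 it is bonded to the second methylene carbon of the ring, and it bears H9a and H9b. That second methylene carbon is joined in turn to the other ring oxygen. Every atom in the reactant is neutral as drawn, and the molecule holds no multiple bond.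

Both departing hydrogens sit on the one carbon, C9, and they leave it as a single molecule, dihydrogen, with H9a-H9b as its one bond. What is new in the organic product lies at C9 and O4: C9 now bears no hydrogen and a formal negative charge, and O4 bears a formal positive charge and a double bond to C9. The five-membered ring stays closed, and the carbon with the methyl group is drawn there with a defined configuration. At the saddle point, C9, H9a and H9b form a ring of three atoms, and O4-C9 lies outside that ring.

Barriers from the minimum at the reactant end of the path, in electronic energy, in the gas phase, on geometries optimised at B3LYP-D3(BJ)/def2-SVP. From B3LYP/def2-SVP to B3LYP-D3(BJ)/def2-SVP this step's barrier goes from 84.4 kcal/mol to 83.6 kcal/mol: by -0.8 kcal/mol. That move has a median of -0.7 kcal/mol in its class (75 steps computed alike) and runs from -0.9 kcal/mol to -0.5 kcal/mol in eight of ten: this step lies inside that span. The barrier at B3LYP/def2-SVP with the class's median added came within 0.2 kcal/mol of the barrier at B3LYP-D3(BJ)/def2-SVP in eight of ten or more of these steps: allow for as much on a next step of the class. On this step itself 84.4 kcal/mol with the median added gives 83.7 kcal/mol, 0.1 kcal/mol from the 83.6 kcal/mol at B3LYP-D3(BJ)/def2-SVP: within that allowance; with nothing added the two barriers lie 0.8 kcal/mol apart; this step is one of the 75 steps counted.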